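`Fc1c(F)c(F)c([N:6]=[N+:1]=[N-:8])c(F)c1F.C[C:4]1=[C:3](C)C(=O)OC1=O`

Start with what sits on the atoms that react. In the azide, N6 carries a benzene ring with five fluorine atoms, two of them on the ring carbons next to the carbon that bears N6. N1 stands in the middle of the three nitrogens, and N8 is the bare end of the chain, bonded to N1 alone. As drawn, N1 has a formal plus charge and N8 a formal minus charge. In the other partner, C3 and C4 are joined by a double bond inside a five-membered ring. Each of the two carbons carries a methyl group and a carbonyl group of that ring, and the two carbonyl carbons are linked through the ring oxygen. C3 and C4 bear the same groups, so the two ends of the double bond look alike. The two ends of the azide differ: N6 bears the fluorinated ring and N8 bears nothing.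

The reaction as drawn is `Fc1c(F)c(F)c([N:6]=[N+:1]=[N-:8])c(F)c1F.C[C:4]1=[C:3](C)C(=O)OC1=O>>C[C@:4]12C(=O)OC(=O)[C@@:3]1(C)[N:8]=[N:1][N:6]2c1c(F)c(F)c(F)c(F)c1F`.

As drawn, from left to right, this step is a 1,3-dipolar cycloaddition of an azide to an alkene.

Two bonds form, N6-C4 and N8-C3. They close a new five-membered ring, with N1 between N6 and N8, and this ring shares C3 and C4 with the old one. C4-C3 drops to a single bond, and N6-N1 drops to a single bond. Each carbon keeps its methyl group and its carbonyl group, N6 keeps the fluorinated ring, and the formal charges are gone from the drawing of the product. What the drawing leaves open is the energy this costs and the place on the path where the top lies.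

Unless something else is named, barriers are counted from the complex of the two partners and given in electronic energy, in the gas phase, at B3LYP-D3(BJ)/def2-SVP. Bond orders are Wiberg bond orders in the IAO basis. The two atom pairs to watch along the path are N6 with C4 and N8 with C3. The point at 4% of the stretch of the path in which the bonds change has an electronic energy at B3LYP-D3(BJ)/def2-SVP in the gas phase of 12.8 kcal/mol above the complex of the two partners, with 2.48 Å for N6-C4 (bond order 0.06), 2.55 Å for N8-C3 (0.05).

The path runs in one stage. Where does the transition state lie? The transition state lies at 48% of the stretch of the path in which the bonds change. How high is that point? The climb comes out as a barrier of 23.4 kcal/mol at B3LYP-D3(BJ)/def2-SVP in the gas phase, in electronic energy, above the complex of the two partners. Beside it stands a barrier of 25.7 kcal/mol at ωB97M-V/def2-TZVP//B3LYP-D3(BJ)/def2-SVP in the gas phase, in electronic energy, above the complex of the two partners.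

Where does this transition state stand on the scale from early to late? Early or late is judged here by the bond orders: on average the two forming bonds have come 40% of their way at the transition state (early under 40%, late over 60%), which makes it central; the place on the way, in per cent of the stretch, is a second measure.

How long are N6-C4 and N8-C3 around the transition state? The point at 49% of the stretch of the path in which the bonds change has an electronic energy at B3LYP-D3(BJ)/def2-SVP in the gas phase of 23.4 kcal/mol above the complex of the two partners, with 2.07 Å for N6-C4 (bond order 0.36), 2.05 Å for N8-C3 (0.42).

At 49% of that stretch the path is not yet at its end: the energy there lies 29.1 kcal/mol above the minimum at the product end of the path. For the whole step the calculation gives a -5.7 kcal/mol reaction energy at B3LYP-D3(BJ)/def2-SVP in the gas phase, in electronic energy, between the minima at the two ends of the path. This step's reaction energy is better taken from ωB97M-V/def2-TZVP, which on the same geometries gives -13.6 kcal/mol.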